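`CC(=O)OC[C:3]1=[C:2](C)[O:8][C:10](=[O:4])[C:5]1=[O:1]`

Take the bonds O8-C10 and C10-C5 in this reaction, as drawn: `CC(=O)OC[C:3]1=[C:2](C)[O:8][C:10](=[O:4])[C:5]1=[O:1]>>CC(=O)OC[C:3]([C:2](C)=[O:8])=[C:5]=[O:1].[C-:10]#[O+:4]`. As drawn, from left to right, this step is a loss of carbon monoxide from a furan-2,3-dione to an alpha-oxoketene.

What do you have on the left? One molecule, `CC(=O)OC[C:3]1=[C:2](C)[O:8][C:10](=[O:4])[C:5]1=[O:1]`, with a five-membered ring that holds one oxygen atom. What do you have on the right? Two molecules: the open chain `CC(=O)OC[C:3](=[C:5]=[O:1])[C:2](C)=[O:8]` and carbon monoxide, `[C-:10]#[O+:4]`. Now look at the ring. C10 is the ring carbon that carries O4 as its carbonyl oxygen, and it is bonded to O8 on one side and to C5 on the other. O8-C10 breaks and C10-C5 breaks, and you see that C10 and O4 end as a molecule of their own. Which new bond joins two atoms that were apart? None does. What you get are new bond orders between atoms already bonded. O8-C2 rises to a double bond, and C3-C2 drops to a single bond. C5-C3 rises to a double bond. C10-O4 rises to a triple bond, drawn with a negative charge on C10 and a positive charge on O4. And what sits at the reacting atoms? C3 bears the acetoxymethyl group, and C2 bears the methyl group. On the right, C3, C5 and O1 make up the ketene unit, and C2 and O8 are the ketone carbonyl attached to C3.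

Both reaction energies are differences between the separate, relaxed molecules of the two sides, product side less reactant side; in this class one molecule becomes two; the geometries, the harmonic frequencies and the energies all come from one level, B3LYP-D3(BJ)/def2-SVP in the gas phase. In electronic energy the reaction energy is 21.8 kcal/mol, with zero-point energy 17.6 kcal/mol: this step's correction comes to -4.2 kcal/mol. The correction is a change in zero-point energy, the energy that every vibration keeps even at absolute zero: one molecule ends as two, so some vibrations have turned into free motion, and the product side holds less zero-point energy. Class aside, over 8,144 computed steps in which one molecule becomes two, none larger than 24 non-hydrogen atoms, the corrections centre on a median of -3.8 kcal/mol, with four in five between -5.0 kcal/mol and -2.4 kcal/mol; where no class is known, take 3.8 kcal/mol off the electronic reaction energy and keep a margin of 1.4 kcal/mol. -4.3 kcal/mol is the median correction of 350 counted steps of this one class; four in five of them lie from -4.5 kcal/mol to -3.9 kcal/mol; the step told here stands inside that range. The reaction energy with zero-point energy of a further step of this class is estimated by its electronic reaction energy less 4.3 kcal/mol, the margin being 0.4 kcal/mol, as far as that range reaches from the median; a margin here is on the correction alone, not on the reaction energy's own accuracy. On this step, by the count of molecules alone, 21.8 kcal/mol less 3.8 kcal/mol gives 18.0 kcal/mol, 0.4 kcal/mol from the computed 17.6 kcal/mol: inside the count's margin of 1.4 kcal/mol. The class's rule yields 21.8 kcal/mol less 4.3 kcal/mol, that is 17.5 kcal/mol, and leaves 0.1 kcal/mol to the computed 17.6 kcal/mol: inside the class's margin of 0.4 kcal/mol; here the class's rule comes nearer. This step's electronic reaction energy is better taken from ωB97M-V/def2-TZVP, which on the same geometries gives +14.7 kcal/mol.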